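`C[Si:7](C)(C)[C:4](c1ccc(C#N)cc1)=[O:5]`

Start with what sits on the reacting atoms. C4 is a carbonyl carbon with a double bond to O5, and it carries two further partners: Si7, which bears three methyl groups, and a benzene ring with a cyano group at the position opposite C4. The reaction as drawn is `C[Si:7](C)(C)[C:4](c1ccc(C#N)cc1)=[O:5]>>C[Si:7](C)(C)[O:5][C:4]c1ccc(C#N)cc1`. The step drawn here, read from left to right, is a 1,2-shift of silicon from carbon to oxygen in an acylsilane.

What do you have on the left? The acylsilane, a neutral molecule in which C4 has its four bonds drawn: two to O5, one to Si7 and one to the ring. And what stands on the right? A carbene, also neutral, in which C4 has two partners, O5 and the ring, and carries no hydrogen. O5 has one partner on the left and two on the right, C4 and Si7, which makes it the oxygen of a trimethylsilyloxy group on the carbene carbon. Which bond is new on the product side? Si7-O5 forms. Which bond is gone? Si7-C4 breaks. And the link between carbon and oxygen? C4-O5 drops to a single bond.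

The geometries come from B3LYP-D3(BJ)/def2-SVP and stay the same at both levels; a reaction energy is the difference between the reactant and the product, each at its lowest located minimum; all energies are electronic energies in the gas phase. This step's reaction energy is 21.2 kcal/mol at M06-2X/def2-TZVP and 21.7 kcal/mol at ωB97M-V/def2-TZVP; the shift is +0.5 kcal/mol. Over 105 counted steps of this class, the shift has its median at +0.6 kcal/mol; +0.3 kcal/mol to +0.8 kcal/mol holds eight of ten; this step, one of those counted, lies inside that span. With a further step of this class in hand, add 0.6 kcal/mol to its reaction energy at M06-2X/def2-TZVP to estimate the one at ωB97M-V/def2-TZVP, give or take 0.3 kcal/mol, that span's farthest reach from its median; the margin tells how well the one level can stand in for the other in this class, not how accurate either is. Worked on this step, 21.2 kcal/mol plus 0.6 kcal/mol makes 21.8 kcal/mol, against 21.7 kcal/mol at ωB97M-V/def2-TZVP; the two values lie 0.1 kcal/mol apart, inside the margin.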